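In `C/[N+:1]([CH2-:3])=[CH:6]\[C:8](C)=O` the atoms C3, N1 and C6 form a chain of three. C3 is a bare methylene end with a formal negative charge, N1 bears a methyl group and a formal positive charge, and C6 is joined to N1 by a double bond and carries an acetyl group through C8. In `C1CC1[C:7]#[CH:4]` the two alkyne carbons differ as well: C7 bears a cyclopropyl ring and C4 bears only hydrogen. Either end of the chain can bond to either alkyne carbon, and the two ways of pairing them make the fork.

On the path named substituted carbon at unsubstituted carbon, C6 meets C4 and C3 meets C7, as drawn in `C/[N+:1]([CH2-:3])=[CH:6]\[C:8](C)=O.C1CC1[C:7]#[CH:4]>>C[N:1]1[CH2:3][C:7](C2CC2)=[CH:4][C@@H:6]1[C:8](C)=O`. In its product, `C[C:8](=O)[C@H:6]1[CH:4]=[C:7](C2CC2)[CH2:3][N:1]1C`, the cyclopropyl ring stands on the ring carbon next to the methylene C3, and the acetyl-bearing C6 is bonded to the hydrogen-bearing C4. On the path named substituted carbon at substituted carbon, C6 meets C7 and C3 meets C4, as drawn in `C/[N+:1]([CH2-:3])=[CH:6]\[C:8](C)=O.C1CC1[C:7]#[CH:4]>>C[N:1]1[CH2:3][CH:4]=[C:7](C2CC2)[C@H:6]1[C:8](C)=O`. Its product, `CC(=O)[C@@H]1C(C2CC2)=CCN1C`, has the acetyl group and the cyclopropyl ring on neighbouring ring carbons. Each product is a five-membered ring holding one nitrogen and one carbon-carbon double bond.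

The forecaster reasoned that the acetyl group would make this ylide electron-poor at C6, which is probably mistaken, as that group stabilises negative charge on C6 and leaves C3 the more electrophilic end. On the forecaster's premise the ylide's empty orbital, which in fact is probably larger on C3, should be concentrated on C6 and should pair with the filled orbital of the alkyne. The cyclopropyl ring was thought to be a mild donor through its bent bonds. The forecaster reasoned that this donor would push the large lobe of the filled orbital onto C4. Large lobe matched to large lobe would then join C6 to C4 and C3 to C7. The forecaster argued that the opposite pairing would place the acetyl group and the cyclopropyl ring on adjacent forming centres. The forecaster reasoned that joining C6 to C4 would spread these substituents apart. The forecaster expected that the substituted carbon at unsubstituted carbon path would have the lower barrier.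

Unless something else is named, an energy here is an electronic energy at ωB97M-V/def2-TZVP on geometries from B3LYP-D3(BJ)/def2-SVP in the gas phase and a barrier is counted from the separated molecules. The blind forecast that the substituted carbon at unsubstituted carbon path would have the lower barrier does not hold: the barrier in electronic energy above the separated molecules at ωB97M-V/def2-TZVP//B3LYP-D3(BJ)/def2-SVP in the gas phase on the substituted carbon at unsubstituted carbon path, 6.0 kcal/mol, and that on the substituted carbon at substituted carbon path, 5.1 kcal/mol, are about the same.

Now the saddle points. The same four carbons, C3, C6, C4 and C7, take part on both paths, and their pairing is what differs. The bond orders are of Wiberg's kind, in the IAO basis, at B3LYP-D3(BJ)/def2-SVP. Each saddle point is described here by the lengths of its two forming bonds and by the share of the change in bond order that each has made. The optimised structure on the path that joins C6 to C4 has 2.45 Å for C6-C4 and 2.30 Å for C3-C7 at the transition state of the substituted carbon at unsubstituted carbon path. C6-C4 has made 23% of its change in bond order, and C3-C7 has made 27% of its change in bond order. C3-C7 and C6-C4 are about equally far along at the transition state of the substituted carbon at unsubstituted carbon path. The rival pairing gives a saddle point with 2.58 Å for C6-C7 and 2.24 Å for C3-C4 at the transition state of the substituted carbon at substituted carbon path. C6-C7 has made 18% of its change in bond order, and C3-C4 has made 29% of its change in bond order. The non-reacting carbonyl group on C6 is s-cis at both saddle points. As for the place of the saddle point on each path, the transition state is early in both paths.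

The gap between the two barriers comes next. The barrier in electronic energy above the separated molecules at ωB97M-V/def2-TZVP//B3LYP-D3(BJ)/def2-SVP in the gas phase of the substituted carbon at substituted carbon path and that of the substituted carbon at unsubstituted carbon path lie 0.9 kcal/mol apart, which counts as about the same. The substituted carbon at substituted carbon path and the substituted carbon at unsubstituted carbon path lie too close to name a winner.

Beyond the saddle points lie the two products. The reaction energy in electronic energy between the separate, relaxed molecules of the two sides at ωB97M-V/def2-TZVP//B3LYP-D3(BJ)/def2-SVP in the gas phase on the substituted carbon at unsubstituted carbon path, -74.8 kcal/mol, and that on the substituted carbon at substituted carbon path, -75.5 kcal/mol, are about the same.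

One further comparison concerns the barriers themselves. The barrier in electronic energy above the separated molecules at B3LYP-D3(BJ)/def2-SVP in the gas phase on the substituted carbon at substituted carbon path, 1.7 kcal/mol, is lower than that on the substituted carbon at unsubstituted carbon path, 3.4 kcal/mol.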